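What did the forecaster think on seeing the structures? The forecaster pictured a shift of the alkenyl group onto the ring carbonyl carbon, coupled with the opening of the three-membered ring. It reasoned that the migrating carbon would bridge two centres at the transition state while the bond on the other side of the carbonyl carbon would loosen.

What do the drawn structures themselves say? The reactant is `C=[C:1](C)[C:5]1(O)[C:9](=O)[CH:3]1O`, a ring of three carbons, C5, C9 and C3. C9 is the carbonyl carbon, C5 bears a hydroxyl group and the alkenyl carbon C1, and C3 bears a hydroxyl group and a hydrogen. The product is `C=[C:1](C)[C:9](=O)/[C:5](O)=[CH:3]\O`, an open chain. Between the two pictures C9-C3 breaks, C5-C1 breaks and C9-C1 forms. C5-C3 rises to a double bond. The reacting atoms form a ring of four atoms at the transition state.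

What height did the forecaster argue toward? The forecaster reasoned that opening the small ring should give relief that would be felt at the transition state, because the break of C9-C3 would free it. It thought that the pi system of the migrating alkenyl carbon could steady the bridging arrangement. It expected the two hydroxyl groups to support the charges that would build on C5 and on C3. From these points the forecaster concluded that the barrier should be moderate.

Where did it expect the transition state to lie, and what lengths? The forecaster argued that a strongly downhill step would push the transition state toward the reactant side, but that the need to make a new bond between carbons alongside the bond breaking would keep it from that side. The guess was therefore a central transition state. For C9-C1 it expected a long, partly made contact, and for C9-C3 it expected a stretched bond somewhat shorter than that.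

What does the saddle point look like in the calculation? Its geometry shows 1.62 Å for C9-C3 and 2.14 Å for C5-C1 and 1.61 Å for C9-C1 at the transition state. A word on the electronic measures used next: the charges are IAO charges and the bond orders are of Wiberg's kind, in the IAO basis, at B3LYP-D3(BJ)/def2-SVP on the data set's geometries. The calculation gives C9-C3 with a bond order of 0.72 at the transition state, C5-C1 with a bond order of 0.24 and C9-C1 with a bond order of 0.76. The fourth bond appears as C5-C3 with a bond order of 1.07.

How far has each bond changed? In shares of the change, C9-C3 stands at 24% of its change in bond order, and C5-C1 stands at 76% of its change in bond order. For the new bond, C9-C1 stands at 75% of its change in bond order. Over all three, on average the three forming and breaking bonds stand at 58% of their change in bond order. Set against the ring bond, at the transition state, C5-C1 is further along than C9-C3, and at the transition state, C9-C1 is further along than C9-C3.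

How high is the barrier? A convention comes before the energies: unless something else is named, an energy here is an electronic energy at B3LYP-D3/TZVP in the gas phase, and a barrier is counted from the reactant as the data set optimised it on its own. The energies are the RGD1 data set's own, at B3LYP-D3/TZVP; the set assigned the saddle point to this reaction with a trained classifier and reports no path followed from it at a DFT level; bond orders and charges are ours, at B3LYP-D3(BJ)/def2-SVP on the data set's geometries. The data set lists this step in the opposite direction: the side told here as the reactant is the one that it lists as the product, and the barrier told here is counted from the data set's own energies of the saddle point and of that side. The calculation gives a barrier in electronic energy at B3LYP-D3/TZVP in the gas phase (above the reactant as the data set optimised it on its own) that comes to 61.3 kcal/mol. For the step as a whole it gives a reaction energy of -42.9 kcal/mol in electronic energy at B3LYP-D3/TZVP in the gas phase (between the molecules of the two sides, each as the data set optimised it on its own). For the way back it gives a reverse barrier of 104.3 kcal/mol in electronic energy at B3LYP-D3/TZVP in the gas phase (above the product as the data set optimised it on its own).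

What became of each item? On the barrier: the blind forecast of 30.0 kcal/mol for the barrier in electronic energy at B3LYP-D3/TZVP in the gas phase (above the reactant as the data set optimised it on its own) was 31.3 kcal/mol too low. On the ring bond: the blind forecast of 1.95 Å for C9-C3 at the transition state was 0.33 Å too long. On the new bond: the forecast of 2.05 Å for C9-C1 was 0.44 Å too long. On the position of the transition state: the blind forecast that the transition state would be central holds: the transition state is central.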